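The bonds to make, read off `C/[N+:7]([CH2-:2])=[CH:9]/C#N.CN(C)C(=O)[CH:6]=[CH2:5]>>CN(C)C(=O)[C@H:6]1[C@@H:9](C#N)[N:7](C)[CH2:2][CH2:5]1`, are C9-C6 and C2-C5; nothing is drawn as breaking outright, and C6-C5 drops to a single bond. As drawn, from left to right, this step is a 1,3-dipolar cycloaddition of an azomethine ylide to an alkene.

Note to self: go through it atom by atom. The azomethine ylide is `C/[N+:7]([CH2-:2])=[CH:9]/C#N`. Its centre is N7, which carries the formal plus charge and a methyl group of its own. C2 is a bare methylene end with the formal minus charge, two hydrogens and nothing on it but N7. C9 is the other end: double-bonded to N7, with one hydrogen and a cyano group attached directly. So the two ends of this three-atom unit differ as drawn: one carries a substituent, the other none. Charge count: the ylide is neutral overall, with plus and minus inside it.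

The alkene is `CN(C)C(=O)[CH:6]=[CH2:5]`, with no formal charges. C5 is its terminal methylene, with two hydrogens. C6 carries one hydrogen and the dimethylamide group, attached through the carbonyl carbon. Here too one end of the double bond is bare and the other substituted.

Now the pairing, by labels: C2 joins C5, the two bare ends, and C9 joins C6, the two substituted ends. Both of these new bonds belong to the same step. The product is `CN(C)C(=O)[C@H:6]1[C@@H:9](C#N)[N:7](C)[CH2:2][CH2:5]1`. Its ring has five atoms: C2, C5, C6, C9 and N7. N7 is neutral there and still bears its methyl group, C2 and C5 are neighbouring methylene carbons, and the cyano group on C9 and the dimethylamide group on C6 stand on adjacent ring carbons. C6 and C9 are both drawn as stereocentres, each with one hydrogen. C2-N7 is a single bond in both drawings, while the double bond at N7 in the ylide appears as a single bond to C9 in the product. The transition state of this step is the exo one, with the amide carbonyl group s-cis to the C6-C5 double bond.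

Energies are electronic, at B3LYP-D3(BJ)/def2-SVP in the gas phase, counted from the complex of the two partners; how far a bond has come means the share made of its change in Wiberg bond order between the path's two ends. The step has a barrier of 7.4 kcal/mol and a reaction energy of -42.1 kcal/mol. At the saddle point C9-C6 measures 2.79 Å (bond order 0.17) and C2-C5 measures 2.21 Å (bond order 0.34). The 258 steps of its class, computed alike, have a median of 27% for how far the two forming bonds have come at the saddle point, and eight of ten lie between 20% and 30%; here it is 25% on the mean: this step lies inside that span. Of these steps the half with a reaction energy of -43.0 kcal/mol or under has its saddle points at a median of 26%, the other half at 27%: within a point of each other: in this class the two halves do not part; this step is of the less downhill half. The 87 classes computed alike, cut in three by their median reaction energies: in the most downhill third (-107.9 kcal/mol to -31.5 kcal/mol) the classes' saddle points lie at a median of 27%, in the middle third at 39%, in the third at the uphill end (-9.5 kcal/mol to +39.7 kcal/mol) at 51%; this step's class, at -43.0 kcal/mol, is of the first third; for related steps textbooks know this direction, the more downhill the earlier the saddle point, as the Hammond postulate. Within 7 points of the median of this step's class: there lie eight of ten or more of its steps, and so much a next step of the class has to allow for. For steps of this kind the more reliable ωB97M-V/def2-TZVP puts the reaction energy about 9 kcal/mol lower than B3LYP-D3(BJ)/def2-SVP does, which would make it about -51 kcal/mol for this step. At ωB97M-V/def2-TZVP the median reaction energy for this step's class would be about -52 kcal/mol in place of -43.0 kcal/mol.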